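In `C[N:7]([C:9](c1ccco1)=[O:4])[SiH:1](C)C>>C/[N:7]=[C:9](\c1ccco1)[O:4][SiH:1](C)C`, the bond Si1-N7 breaks and the new bond Si1-O4 forms. As drawn, from left to right, this step is a 1,3-shift of a silyl group from nitrogen to oxygen. In the drawn structures, N7-C9 rises to a double bond and C9-O4 drops to a single bond. The silicon atom carries one hydrogen and two methyl groups, N7 carries a methyl group, and C9 carries a five-membered ring that contains oxygen. The silyl group travels between two atoms that are both joined to C9. How high is the barrier of this shift? Which kind of energy stands behind that number, and from which zero is it counted?

Unless something else is named, an energy here is an electronic energy at ωB97M-V/def2-TZVP on geometries from B3LYP-D3(BJ)/def2-SVP in the gas phase, and a barrier is counted from the reactant at its lowest located minimum. On that convention, the step has a barrier of 13.7 kcal/mol in electronic energy above the reactant at its lowest located minimum at ωB97M-V/def2-TZVP//B3LYP-D3(BJ)/def2-SVP in the gas phase. The first correction brings a barrier of 13.1 kcal/mol in electronic energy with zero-point energy above the reactant at its lowest located minimum at ωB97M-V/def2-TZVP//B3LYP-D3(BJ)/def2-SVP in the gas phase. At the level of the geometries, going from electronic energy to electronic energy with zero-point energy at B3LYP-D3(BJ)/def2-SVP in the gas phase moves the barrier, counted from the reactant at its lowest located minimum, by 0.6 kcal/mol, which counts as about the same. Next in the sequence stands a barrier of 12.7 kcal/mol in enthalpy above the reactant at its lowest located minimum at ωB97M-V/def2-TZVP//B3LYP-D3(BJ)/def2-SVP in the gas phase. The calculation then arrives at a barrier of 13.7 kcal/mol in free energy (harmonic, 1 atm) above the reactant at its lowest located minimum at ωB97M-V/def2-TZVP//B3LYP-D3(BJ)/def2-SVP in the gas phase.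

The treatment of low modes after Grimme gives each vibration an entropy between that of a harmonic oscillator and that of a free rotor, the softer the vibration the closer to the rotor, while zero-point energy and enthalpy stay harmonic. Applied to this step, that treatment yields a barrier of 13.4 kcal/mol in free energy (low modes after Grimme, 1 atm) above the reactant at its lowest located minimum at ωB97M-V/def2-TZVP//B3LYP-D3(BJ)/def2-SVP in the gas phase. At the level of the geometries, going from electronic energy to free energy (low modes after Grimme, 1 atm) at B3LYP-D3(BJ)/def2-SVP in the gas phase moves the barrier, counted from the reactant at its lowest located minimum, by 0.3 kcal/mol, which counts as about the same. The standard state is the last thing to vary, and the two treatments then give a barrier of 13.7 kcal/mol in free energy (harmonic, 1 M) above the reactant at its lowest located minimum at ωB97M-V/def2-TZVP//B3LYP-D3(BJ)/def2-SVP in the gas phase and a barrier of 13.4 kcal/mol in free energy (low modes after Grimme, 1 M) above the reactant at its lowest located minimum at ωB97M-V/def2-TZVP//B3LYP-D3(BJ)/def2-SVP in the gas phase.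

From where is all this counted? The reactant is one molecule, and its lowest minimum has been the zero so far. The minimum at the reactant end of the path is a starting point of its own. Counted from there, the step has a barrier of 12.4 kcal/mol in electronic energy above the minimum at the reactant end of the path at ωB97M-V/def2-TZVP//B3LYP-D3(BJ)/def2-SVP in the gas phase.

Where does the step lead? The shift has a reaction energy of 1.4 kcal/mol in electronic energy between the minima at the two ends of the path at ωB97M-V/def2-TZVP//B3LYP-D3(BJ)/def2-SVP in the gas phase. The geometry level gives a reaction energy of 3.0 kcal/mol in electronic energy between the minima at the two ends of the path at B3LYP-D3(BJ)/def2-SVP in the gas phase.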